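Notes to self on this step, starting from the drawing: `[CH:7]#[CH:5].C[S:3][OH:2]>>C[S@:3]([CH:5]=[CH2:7])=[O:2]`. On the left, S3 carries a methyl group and O2, and O2 carries H2. C5 and C7 are the two ends of the triple bond, each with one hydrogen and nothing else on it. The methyl group takes part in none of the drawn changes. As drawn, from left to right, this step is a syn addition of a sulfenic acid to an alkyne over five centres, giving the vinyl sulfoxide.

Reading across the arrow, two bonds form, C7-H2 and C5-S3, and one breaks, O2-H2. C7-C5 is drawn triple on the left and double on the right, and the sulfur-oxygen bond is drawn single on the left and double on the right. So C7 ends as a methylene end, holding the former H2 beside its own hydrogen, while C5 keeps its hydrogen and is now joined to sulfur. S3 ends with three drawn neighbours: the methyl group, O2 and C5.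

The saddle point and the minima on both sides were optimised at B3LYP-D3(BJ)/def2-SVP, and each other level is a single point on those geometries. That leaves three open questions. How high is the saddle point over the separated alkyne and sulfenic acid? How far does that number differ from level to level? What energy separates the two sides of the step?

Convention for these notes: barriers are counted from the separated molecules; unless something else is named they are given in electronic energy, in the gas phase, at B3LYP-D3(BJ)/def2-SVP.

Shifts come before the barriers. First the level that shares the basis set of the geometry's own level: going from B3LYP-D3(BJ)/def2-SVP to B3LYP/def2-SVP//B3LYP-D3(BJ)/def2-SVP, in electronic energy in the gas phase, raises the barrier, counted from the separated molecules, by 4.2 kcal/mol. Then come the two levels that change both functional and basis set, one after the other. Going from B3LYP-D3(BJ)/def2-SVP to PBE0-D3(BJ)/def2-TZVP//B3LYP-D3(BJ)/def2-SVP, in electronic energy in the gas phase, lowers the barrier, counted from the separated molecules, by 2.4 kcal/mol. Going from B3LYP-D3(BJ)/def2-SVP to ωB97X-D/def2-TZVP//B3LYP-D3(BJ)/def2-SVP, in electronic energy in the gas phase, raises the barrier, counted from the separated molecules, by 5.1 kcal/mol.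

Now the barriers themselves, in the same order. For the step as drawn, the calculation has a barrier in electronic energy above the separated molecules at B3LYP-D3(BJ)/def2-SVP in the gas phase that comes to 7.6 kcal/mol. Next comes a barrier in electronic energy above the separated molecules at B3LYP/def2-SVP//B3LYP-D3(BJ)/def2-SVP in the gas phase that comes to 11.8 kcal/mol. The third entry in my notes is a barrier in electronic energy above the separated molecules at PBE0-D3(BJ)/def2-TZVP//B3LYP-D3(BJ)/def2-SVP in the gas phase that comes to 5.2 kcal/mol. The saddle point also carries a barrier in electronic energy above the separated molecules at ωB97X-D/def2-TZVP//B3LYP-D3(BJ)/def2-SVP in the gas phase that comes to 12.7 kcal/mol.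

Last question: what separates the alkyne and sulfenic acid on the left from the vinyl sulfoxide on the right? Between those two sides the calculation has a -27.7 kcal/mol reaction energy in electronic energy between the separate, relaxed molecules of the two sides at B3LYP-D3(BJ)/def2-SVP in the gas phase. Beside it I note a -23.3 kcal/mol reaction energy in electronic energy between the separate, relaxed molecules of the two sides at B3LYP/def2-SVP//B3LYP-D3(BJ)/def2-SVP in the gas phase. Then comes a -40.0 kcal/mol reaction energy in electronic energy between the separate, relaxed molecules of the two sides at PBE0-D3(BJ)/def2-TZVP//B3LYP-D3(BJ)/def2-SVP in the gas phase. The series closes with a -34.6 kcal/mol reaction energy in electronic energy between the separate, relaxed molecules of the two sides at ωB97X-D/def2-TZVP//B3LYP-D3(BJ)/def2-SVP in the gas phase.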